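`COC(=O)[C:7]1(C(=O)OC)[CH2:6][N:4]1c1ccccc1Cl`

The bonds to name are C7-C6 and N4-C6 in `COC(=O)[C:7]1(C(=O)OC)[CH2:6][N:4]1c1ccccc1Cl>>COC(=O)[C-:7](C(=O)OC)[N+:4](c1ccccc1Cl)=[CH2:6]`: C7-C6 breaks, N4-C6 rises to a double bond, and no new bond forms between separate atoms. The step drawn here, read from left to right, is a ring opening of an aziridine to an azomethine ylide. The reactant holds a three-membered ring. Its corners are N4, C6 and C7. C7 bears two ester groups, N4 bears a chlorophenyl ring, and C6 is a methylene end. On the right of the arrow the ring is gone, N4 carries a formal positive charge and C7 a formal negative one. What has to be known? How long is C7-C6 at the saddle point, what is the state of N4-C6 there, is the negative charge on C7 present yet, and what does the passage cost?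

Start with the length. The optimised structures have C7-C6 at 1.50 Å at the reactant end of the path and C7-C6 at 2.04 Å at the transition state. A length alone leaves the bonding open. The charges are IAO charges and the bond orders are of Wiberg's kind, in the IAO basis, at B3LYP-D3(BJ)/def2-SVP. The saddle point has C7-C6 with a bond order of 0.48 at the transition state and N4-C6 with a bond order of 1.27. How far has the breaking bond come, and where on the path does that put the saddle point? C7-C6 has covered 63% of the way to its product bond order. The transition state is late.

Is the negative charge of the product drawing visible on C7 at the saddle point? The calculation places 0.02 e on C7 at the reactant end of the path, against -0.07 e on C7 at the transition state. And C6, the other end of the breaking bond? Here the values are -0.14 e on C6 at the reactant end of the path and -0.11 e on C6 at the transition state.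

Now the cost. The level is ωB97M-V/def2-TZVP//B3LYP-D3(BJ)/def2-SVP in the gas phase and the energies are given in free energy (harmonic, 1 atm), unless something else is named; a barrier is counted from the reactant at its lowest located minimum. How much does the height depend on the functional and basis set chosen? With the saddle point and the minima on both sides kept as optimised at B3LYP-D3(BJ)/def2-SVP, the barrier in free energy (harmonic, 1 atm) above the reactant at its lowest located minimum in the gas phase comes to 28.7 kcal/mol at B3LYP-D3(BJ)/def2-SVP, 30.5 kcal/mol at B3LYP-D3(BJ)/6-31G(d), 36.6 kcal/mol at M06-2X/def2-TZVP, 35.0 kcal/mol at ωB97X-D/def2-SVP and 36.0 kcal/mol at ωB97M-V/def2-TZVP. Does a continuum medium move the height? Going from the gas phase to a conductor-like polarizable continuum model of acetonitrile at B3LYP-D3(BJ)/def2-SVP, in electronic energy, lowers the barrier, counted from the reactant at its lowest located minimum, by 2.2 kcal/mol. Where does the step end? The calculation arrives at a reaction energy of 13.5 kcal/mol in free energy (harmonic, 1 atm) between the separate, relaxed molecules of the two sides at ωB97M-V/def2-TZVP//B3LYP-D3(BJ)/def2-SVP in the gas phase.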